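Start with me at the reactant end of the path, with the two molecules as drawn. On your left you have `C[N-:9][N+:3]#[C:2]c1ccc(F)cc1`. What do you see in it? A chain of three atoms: N9 carries a methyl group and a formal negative charge, N3 carries a formal positive charge, and C2 is joined to N3 by a triple bond and bears a fluorophenyl ring. On your right you have `N#C/[CH:8]=[CH:7]\C#N`, where C8 and C7 are joined by a double bond and each of them bears one cyano group.

Now look at the other side of the arrow, at `C[N:9]1[N:3]=[C:2](c2ccc(F)cc2)[C@@H:8](C#N)[C@H:7]1C#N`. What has to change to get there? Count with me. Two bonds form, C2-C8 and N9-C7. The chain of three atoms and the two carbons of the double bond are then closed into a ring of five atoms: N9, N3, C2, C8 and C7. In that drawing C2-N3 drops to a double bond and C8-C7 drops to a single bond. The methyl group stays on N9, the fluorophenyl ring stays on C2, and the cyano groups stay on C8 and C7.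

As drawn, from left to right, this step is a 1,3-dipolar cycloaddition of a nitrile imine to an alkene.

So what is open? How high is the barrier? Where along the path does the transition state lie? And do the two new bonds change in one go, or one after the other? To answer, you need energies and bond orders, so here are the terms we work in. The level is B3LYP-D3(BJ)/def2-SVP in the gas phase and the energies are given in electronic energy, unless something else is named; a barrier is counted from the complex of the two partners. By bond order is meant the Wiberg bond order in the IAO basis, by charge the IAO charge.

Now look at the two pairs of atoms that are to be bonded, C2 with C8 and N9 with C7. 26% into the stretch of the path in which the bonds change, the electronic energy at B3LYP-D3(BJ)/def2-SVP in the gas phase stands at 3.3 kcal/mol above the complex of the two partners; C2-C8 is 2.34 Å long (bond order 0.22), N9-C7 is 2.41 Å long (0.20).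

How high is the top of the path? The calculation gives a 3.4 kcal/mol barrier in electronic energy above the complex of the two partners at B3LYP-D3(BJ)/def2-SVP in the gas phase. Beside it stands a 4.1 kcal/mol barrier in electronic energy above the complex of the two partners at ωB97M-V/def2-TZVP//B3LYP-D3(BJ)/def2-SVP in the gas phase.

Where does that top sit? The transition state comes at 31% of the stretch of the path in which the bonds change. And how do you class that position, going by the bonds? Judged by how far the bond changes have come, the transition state is early.

Turn now to the last question, the one about the two new bonds. Do they go in one stretch, or is there a pause between them? Along the path the bonds change in one stage. Take each new bond on its own now, and ask where in the stretch its change reaches the midpoint. C2-C8 reaches half of its change at 49% of the stretch of the path in which the bonds change. N9-C7 reaches half of its change at 57% of that stretch.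

Now go on past the transition state and look at the same two pairs of atoms once more, along with the energy. 75% into the stretch of the path in which the bonds change, the electronic energy at B3LYP-D3(BJ)/def2-SVP in the gas phase stands at 17.3 kcal/mol below the complex of the two partners; C2-C8 is 1.74 Å long (bond order 0.81), N9-C7 is 1.91 Å long (0.68). The point at 75% of that stretch is not the path's end: its energy stands 30.6 kcal/mol above the minimum at the product end of the path. The computed balance is a -47.9 kcal/mol reaction energy in electronic energy between the minima at the two ends of the path at B3LYP-D3(BJ)/def2-SVP in the gas phase. For steps much like this one the more reliable ωB97M-V/def2-TZVP puts the reaction energy about 9 kcal/mol lower than B3LYP-D3(BJ)/def2-SVP does, which would make it about -57 kcal/mol for this step.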